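`CS(=O)(=O)/[CH:8]=[CH:7]/[CH:6]=[CH2:1].C=C[CH:4]=[O:5]>>C=C[C@@H:4]1[C@H:8](S(C)(=O)=O)[CH:7]=[CH:6][CH2:1][O:5]1`

`COC/[CH:8]=[CH:7]/[CH:6]=[CH2:1].C=C[CH:4]=[O:5]>>C=C[C@@H:4]1[C@H:8](COC)[CH:7]=[CH:6][CH2:1][O:5]1`

The two reactions drawn here belong to one class: read from left to right, each is a hetero-Diels-Alder reaction of a diene with a heterodienophile.

The single change between the two structures is the group on C8 of the diene. In the methylsulfonyl member a sulfur atom stands there, bonded to C8, to a methyl group and to two oxygen atoms; in the methoxymethyl member a methylene carbon stands there, bonded to C8 and to the oxygen of a methoxy group. Each diene is a chain of four carbons, C8, C7, C6 and C1, and C1 is an unsubstituted methylene end. The heterodienophile is the same in both members: an aldehyde with carbonyl carbon C4, carbonyl oxygen O5 and a vinyl group on C4. Two bonds form, C8-C4 and C1-O5. C8-C7 drops to a single bond, C6-C1 drops to a single bond, C4-O5 drops to a single bond, and C7-C6 rises to a double bond. No bond breaks. The changed group sits on an atom that gains a bond. Each product is a six-membered ring of O5, C4, C8, C7, C6 and C1, with a double bond between C7 and C6, the vinyl group on C4 and the member's own group on C8; C4 and C8 are adjacent stereocentres.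

Electronic energy and the level B3LYP-D3(BJ)/def2-SVP apply to every barrier here; the energies in both media rest on the geometries optimised in the gas phase; at 1.0 kcal/mol or less a gap counts as too close to call; a barrier means, for both members, the height above the separated molecules. In the gas phase, the methylsulfonyl member has a barrier of 16.9 kcal/mol and the methoxymethyl member one of 20.0 kcal/mol: the two lie 3.1 kcal/mol apart, and the methylsulfonyl member has the lower barrier. The barriers in a conductor-like polarizable continuum model of toluene are 18.7 kcal/mol for the methylsulfonyl member and 21.1 kcal/mol for the methoxymethyl member; the methylsulfonyl member's is the lower by 2.4 kcal/mol. Going from the gas phase to the conductor-like model of toluene, the barrier of the methylsulfonyl member moves by +1.8 kcal/mol, that of the methoxymethyl member by +1.1 kcal/mol; the gap between the two, counted as the methoxymethyl member's barrier less the methylsulfonyl member's, changes from +3.1 kcal/mol to +2.4 kcal/mol, by 0.7 kcal/mol. For the 507 pairs counted in this class, which 515 reactions make up, a barrier's move has a median size of 0.5 kcal/mol, a gap's move one of 0.3 kcal/mol, and eight of ten gaps move by no more than 0.7 kcal/mol; among the 355 pairs with a called gap in the gas phase the order is the same in the conductor-like model of toluene for 337, the other way round for none and too close to call for 18; this pair is one of those counted. Should a further pair of this class come up, what the gap is in the gas phase serves as the estimate in the conductor-like model of toluene, and eight of ten stay within 0.7 kcal/mol of that; a single barrier moves further, though by less than twice as much: 0.5 kcal/mol in the median against 0.3 kcal/mol; these numbers are on the change of medium alone, not on how true the continuum model is. With 0.7 kcal/mol, the move of this pair's gap lies within the allowance of 0.7 kcal/mol; the order of the two holds, with the methylsulfonyl member the lower in the gas phase as in the conductor-like model of toluene.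

How often such an estimate holds was counted on some computed cases of the class; for further cases it may hold less often.

The gas-phase barriers are better taken from ωB97M-V/def2-TZVP, which on the same geometries gives 25.1 kcal/mol for the methylsulfonyl member and 25.8 kcal/mol for the methoxymethyl member. By those values the two barriers are too close to rank. In toluene, by the same solvent shifts as above, they become 26.9 kcal/mol for the methylsulfonyl member and 26.9 kcal/mol for the methoxymethyl member, so there the two barriers are too close to rank.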